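Look at what sits on and next to the reacting atoms in `CC(=O)N(C)c1cccc[c:2]1[O:8][C:5](C)=[S:6]>>CC(=O)N(C)c1cccc[c:2]1[S:6][C:5](C)=[O:8]`. C2 is a carbon of a benzene ring and carries O8. The ring carbon beside C2 carries a nitrogen with a methyl group and an acetyl group. O8 links C2 to C5, and C5 bears a methyl group and a double bond to S6.

As drawn, from left to right, this step is a 1,3 shift of an aryl group from oxygen to sulfur in O-aryl thiono compounds.

What has to change? C2-S6 forms and C2-O8 breaks. In the drawing, O8-C5 rises to a double bond and C5-S6 drops to a single bond. That leaves you with some open questions. Does the path stop anywhere on the way? How far has each bond come at the transition state? Which atom gives up electrons? And how much does all of this cost?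

Take the path first: the path has a single stage. Now the two end points of the bonds at C2. You start with C2-O8 measuring 1.39 Å at the reactant end of the path and finish with C2-S6 measuring 1.78 Å at the product end of the path. Between them stands a saddle point with a single imaginary frequency of 564i cm-1. What do the two bonds look like there? The calculation finds C2-S6 at 2.29 Å and C2-O8 at 1.87 Å at the transition state.

Lengths of two different bonds are hard to compare directly, so turn to bond orders. The bond orders are of Wiberg's kind, in the IAO basis and the charges are IAO charges, at B3LYP-D3(BJ)/def2-SVP. The saddle point has a C2-S6 bond order of 0.54 at the transition state and a C2-O8 bond order of 0.44. Put against the two ends of the path, C2-S6 has made 53% of its change in bond order, and C2-O8 has made 55% of its change in bond order. Is either bond ahead of the other? At the transition state, C2-O8 and C2-S6 are about equally far along. And where does the structure lie between reactant and product? The transition state is central.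

What about the link through C5? Here you find an O8-C5 bond order of 1.47 at the transition state and a C5-S6 bond order of 1.38.

Which of the two atoms exchanging places on C2 gives up electrons? For S6, compare -0.14 e on S6 at the reactant end of the path with -0.02 e on S6 at the transition state. For O8, compare -0.29 e on O8 at the reactant end of the path with -0.36 e on O8 at the transition state.

Now the cost. What follows is free energy (low modes after Grimme, 1 atm) at ωB97M-V/def2-TZVP on geometries from B3LYP-D3(BJ)/def2-SVP in the gas phase, with each barrier counted from the minimum at the reactant end of the path, wherever nothing else is named. For this step the calculation gives a barrier of 41.7 kcal/mol above the minimum at the reactant end of the path, in free energy (low modes after Grimme, 1 atm) at ωB97M-V/def2-TZVP//B3LYP-D3(BJ)/def2-SVP in the gas phase. And where does the step end? It ends at a reaction energy that comes to -13.4 kcal/mol between the minima at the two ends of the path, in free energy (low modes after Grimme, 1 atm) at ωB97M-V/def2-TZVP//B3LYP-D3(BJ)/def2-SVP in the gas phase.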